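Start with what sits on the reacting atoms in `CO/[CH:2]=[CH:4]/[CH:8]=[CH:5]/C.c1coc([CH:9]=[O:7])n1>>CO[C@@H:2]1[CH:4]=[CH:8][C@H:5](C)[C@@H:9](c2ncco2)[O:7]1`. C2 carries a methoxy group, C5 carries a methyl group, and C4 and C8 between them carry only hydrogen. On the other partner, C9 is the aldehyde carbon and O7 is its oxygen. C9 holds one hydrogen and the oxazole ring, joined through the ring carbon that lies between the ring oxygen and the ring nitrogen. The drawing has C5-C9 and C2-O7 as the two new bonds, which close a six-membered ring containing O7. C5-C8, C4-C2 and C9-O7 each drop to a single bond, and C8-C4 rises to a double bond. In the product, C2 has two oxygens on it.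

The step drawn here, read from left to right, is a hetero-Diels-Alder reaction of a diene with a heterodienophile.

The saddle point of this step is exo, and the reacting atoms there form a ring of six atoms. That saddle point and the minima on both sides were optimised at B3LYP-D3(BJ)/def2-SVP in the gas phase, and every other level here is a single point on those structures. How high is the barrier, and what is the reaction energy? How far apart do those numbers lie from one level to the next?

What follows is electronic energy at B3LYP-D3(BJ)/def2-SVP in the gas phase, with each barrier counted from the separated molecules, wherever nothing else is named. Reaching the saddle point takes a 12.9 kcal/mol barrier in electronic energy above the separated molecules at B3LYP-D3(BJ)/def2-SVP in the gas phase, and the calculation finds a -27.3 kcal/mol reaction energy in electronic energy between the separate, relaxed molecules of the two sides at B3LYP-D3(BJ)/def2-SVP in the gas phase for the whole step.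

Next comes one functional on two basis sets. On the first of them the step has a 22.4 kcal/mol barrier in electronic energy above the separated molecules at B3LYP/def2-SVP//B3LYP-D3(BJ)/def2-SVP in the gas phase, paired with a -19.2 kcal/mol reaction energy in electronic energy between the separate, relaxed molecules of the two sides at B3LYP/def2-SVP//B3LYP-D3(BJ)/def2-SVP in the gas phase. With B3LYP-D3(BJ)/def2-SVP as the reference, B3LYP/def2-SVP//B3LYP-D3(BJ)/def2-SVP gives a barrier, counted from the separated molecules, that is 9.5 kcal/mol higher, in electronic energy in the gas phase.

The second basis set brings a 22.2 kcal/mol barrier in electronic energy above the separated molecules at B3LYP/6-31G(d)//B3LYP-D3(BJ)/def2-SVP in the gas phase, paired with a -19.1 kcal/mol reaction energy in electronic energy between the separate, relaxed molecules of the two sides at B3LYP/6-31G(d)//B3LYP-D3(BJ)/def2-SVP in the gas phase. With B3LYP-D3(BJ)/def2-SVP as the reference, B3LYP/6-31G(d)//B3LYP-D3(BJ)/def2-SVP gives a barrier, counted from the separated molecules, that is 9.3 kcal/mol higher, in electronic energy in the gas phase.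

That leaves one level, with a functional and a basis set of its own. Here the step has a 19.6 kcal/mol barrier in electronic energy above the separated molecules at ωB97X-D/def2-TZVP//B3LYP-D3(BJ)/def2-SVP in the gas phase, paired with a -27.7 kcal/mol reaction energy in electronic energy between the separate, relaxed molecules of the two sides at ωB97X-D/def2-TZVP//B3LYP-D3(BJ)/def2-SVP in the gas phase. With B3LYP-D3(BJ)/def2-SVP as the reference, ωB97X-D/def2-TZVP//B3LYP-D3(BJ)/def2-SVP gives a barrier, counted from the separated molecules, that is 6.7 kcal/mol higher, in electronic energy in the gas phase.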